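The step as drawn is `C[NH:5][C:6](=O)NC[CH:4]=[O:1]>>C[NH:5][CH:4]1CN[C:6](=O)[O:1]1`. C4 is an aldehyde carbon: it carries O1 as its double-bonded oxygen and is attached to a methylene group. C6 is the carbonyl carbon of a urea, and N5, on C6, carries a methyl group and one hydrogen. The methylene group reaches C6 through the other urea nitrogen, so both reacting ends belong to the same chain.

Comparing the two sides, C4-N5 forms, C6-O1 forms, C6-N5 breaks, and C4-O1 drops to a single bond. The product is a five-membered ring holding C4, O1, C6, the other nitrogen and the methylene carbon, with the methylamino group now on C4.

The saddle point and the minima on both sides were optimised at B3LYP-D3(BJ)/def2-SVP, and at that saddle point C4, N5, C6 and O1 form a ring of four atoms. The levels M06-2X/def2-TZVP and ωB97M-V/def2-TZVP are single points on those structures. How high is the barrier to this exchange at each level? What is the energy of the ring relative to the open chain? How far does each single point stand from the geometry's own level?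

Energies are given in electronic energy at B3LYP-D3(BJ)/def2-SVP in the gas phase, unless something else is named, and a barrier is counted from the minimum at the reactant end of the path. The calculation gives the step a 42.7 kcal/mol barrier in electronic energy above the minimum at the reactant end of the path at B3LYP-D3(BJ)/def2-SVP in the gas phase. The next single point returns a 40.8 kcal/mol barrier in electronic energy above the minimum at the reactant end of the path at M06-2X/def2-TZVP//B3LYP-D3(BJ)/def2-SVP in the gas phase. The remaining one returns a 39.3 kcal/mol barrier in electronic energy above the minimum at the reactant end of the path at ωB97M-V/def2-TZVP//B3LYP-D3(BJ)/def2-SVP in the gas phase.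

Now the ring product against the open chain. This change has a reaction energy in electronic energy between the minima at the two ends of the path at B3LYP-D3(BJ)/def2-SVP in the gas phase that comes to -9.6 kcal/mol. The next single point returns a reaction energy in electronic energy between the minima at the two ends of the path at M06-2X/def2-TZVP//B3LYP-D3(BJ)/def2-SVP in the gas phase that comes to -12.5 kcal/mol. The remaining one returns a reaction energy in electronic energy between the minima at the two ends of the path at ωB97M-V/def2-TZVP//B3LYP-D3(BJ)/def2-SVP in the gas phase that comes to -12.3 kcal/mol.

Back to the barrier, and to the distance between the levels. In electronic energy in the gas phase, the change from B3LYP-D3(BJ)/def2-SVP to M06-2X/def2-TZVP//B3LYP-D3(BJ)/def2-SVP lowers the barrier, counted from the minimum at the reactant end of the path, by 1.9 kcal/mol. Turning to the other single point, in electronic energy in the gas phase, the change from B3LYP-D3(BJ)/def2-SVP to ωB97M-V/def2-TZVP//B3LYP-D3(BJ)/def2-SVP lowers the barrier, counted from the minimum at the reactant end of the path, by 3.4 kcal/mol.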